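What can be read off before any calculation? The diene `FC(F)(F)/[CH:6]=[CH:1]/[CH:4]=[CH2:5]` carries a trifluoromethyl group on its end carbon C6, and its other end, C5, is a bare methylene. The dienophile `O=C[C:7](F)=[CH2:3]` carries both a fluorine atom and a formyl group on C7, while C3 is a bare methylene. Which end meets which?

Two pairings are open. In the meta pairing two bonds form, C5-C7 and C6-C3: `FC(F)(F)/[CH:6]=[CH:1]/[CH:4]=[CH2:5].O=C[C:7](F)=[CH2:3]>>O=C[C@@:7]1(F)[CH2:5][CH:4]=[CH:1][C@H:6](C(F)(F)F)[CH2:3]1`. In the ortho pairing two bonds form as well, C5-C3 and C6-C7: `FC(F)(F)/[CH:6]=[CH:1]/[CH:4]=[CH2:5].O=C[C:7](F)=[CH2:3]>>O=C[C@:7]1(F)[C@H:6](C(F)(F)F)[CH:1]=[CH:4][CH2:5][CH2:3]1`. Each pairing comes in two shapes, exo and endo, named by the formyl group on the dienophile. That makes four paths: exo meta, endo meta, endo ortho and exo ortho. All four products hold a six-membered ring. In each of them C4-C1 rises to a double bond, C5-C4 drops to a single bond, C1-C6 drops to a single bond and C7-C3 drops to a single bond.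

What should the structures alone lead one to expect? The forecaster reasoned that the ortho pairing would force the two substituted carbons together. The forecaster reasoned that the meta pairing would match each substituted carbon with a bare one. The forecaster expected that both meta paths would lie below both ortho paths. The forecaster reasoned that the endo formyl group would gain stabilisation from its carbonyl, which would put endo meta lowest and exo meta next. The forecaster argued that the endo ortho shape would set the formyl group beside the trifluoromethyl group, and that exo ortho would lie below endo ortho.

Energies are given in electronic energy at ωB97M-V/def2-TZVP//B3LYP-D3(BJ)/def2-SVP in the gas phase and a barrier is counted from the separated molecules, unless something else is named. On the sequence of the four paths, the blind forecast that the barriers would rise in the order the endo meta path, the exo meta path, the exo ortho path and the endo ortho path does not hold: in rising order of the barrier in electronic energy above the separated molecules at ωB97M-V/def2-TZVP//B3LYP-D3(BJ)/def2-SVP in the gas phase: the endo ortho path, 17.9 kcal/mol, and the endo meta path, 18.0 kcal/mol, and the exo meta path, 18.0 kcal/mol, about the same; the exo ortho path, 19.3 kcal/mol.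

What has to be known next is the shape of each saddle point. In all four paths the reacting atoms form a ring of six atoms, but are the two new bonds equally long? By bond order is meant the Wiberg bond order in the IAO basis, by charge the IAO charge, at B3LYP-D3(BJ)/def2-SVP.

Take the meta pairing. C6-C3 at the transition state of the exo meta path, 2.10 Å, is shorter than C5-C7, 2.49 Å, and C5-C7 at the transition state of the endo meta path, 2.49 Å, is longer than C6-C3, 2.09 Å. How far has each bond come? At the transition state of the exo meta path, C5-C7 is less advanced than C6-C3, and C6-C3 is further along than C5-C7 at the transition state of the endo meta path.

Now the ortho pairing. C6-C7 at the transition state of the exo ortho path, 2.61 Å, is longer than C5-C3, 2.02 Å, and C5-C3 at the transition state of the endo ortho path, 2.02 Å, is shorter than C6-C7, 2.61 Å. The same question applies here. At the transition state of the exo ortho path, C6-C7 is less advanced than C5-C3, and at the transition state of the endo ortho path, C5-C3 is further along than C6-C7. And where on the path do these saddle points stand? The transition state is early in all four paths.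

Can a single path be named from the barriers? A sceptic looks at the gaps. The barrier in electronic energy above the separated molecules at ωB97M-V/def2-TZVP//B3LYP-D3(BJ)/def2-SVP in the gas phase of the endo meta path and that of the endo ortho path lie 0.1 kcal/mol apart, which counts as about the same. On that pair the verdict is plain: the endo ortho path and the endo meta path lie too close to name a winner. What of the exo meta path? The barrier in electronic energy above the separated molecules at ωB97M-V/def2-TZVP//B3LYP-D3(BJ)/def2-SVP in the gas phase of the endo ortho path and that of the exo meta path lie 0.1 kcal/mol apart, which counts as about the same. And the exo ortho path? The barrier in electronic energy above the separated molecules at ωB97M-V/def2-TZVP//B3LYP-D3(BJ)/def2-SVP in the gas phase of the endo ortho path lies 1.4 kcal/mol below that of the exo ortho path. Across the series the calculation has a range of 1.4 kcal/mol between the lowest and the highest value of the barrier in electronic energy above the separated molecules at ωB97M-V/def2-TZVP//B3LYP-D3(BJ)/def2-SVP in the gas phase in the series.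

What differs in the charge at the saddle points? On the carbon that bears the trifluoromethyl group, in rising order of the charge on C6 at the transition state: the endo ortho path, -0.20 e, and the exo ortho path, -0.20 e, about the same; the endo meta path, -0.16 e, and the exo meta path, -0.16 e, about the same.

What of the products themselves? Here the question turns from the saddle points to the two ends of the reaction, and the answer comes in rising order of the reaction energy in electronic energy between the separate, relaxed molecules of the two sides at ωB97M-V/def2-TZVP//B3LYP-D3(BJ)/def2-SVP in the gas phase: the endo meta path, -50.7 kcal/mol; the exo meta path, -49.6 kcal/mol; the exo ortho path, -48.0 kcal/mol; the endo ortho path, -45.8 kcal/mol.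

One check remains: how much hangs on the method? The geometry's own level brings a 9.4 kcal/mol barrier in electronic energy above the separated molecules at B3LYP-D3(BJ)/def2-SVP in the gas phase on the endo ortho path and a 10.0 kcal/mol barrier in electronic energy above the separated molecules at B3LYP-D3(BJ)/def2-SVP in the gas phase on the endo meta path. Beside these stand a 10.6 kcal/mol barrier in electronic energy above the separated molecules at B3LYP-D3(BJ)/def2-SVP in the gas phase on the exo meta path and an 11.0 kcal/mol barrier in electronic energy above the separated molecules at B3LYP-D3(BJ)/def2-SVP in the gas phase on the exo ortho path.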